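What has to happen to the bonds in `COC(=O)[C:1]([C:4](C(C)(C)C)=[CH2:9])=[N+:8]=[N-:6]>>COC(=O)[C:1]1=[C:4](C(C)(C)C)[CH2:9][N:6]=[N:8]1`, and what barrier does the step carry?

The step drawn here, read from left to right, is a 1,5-electrocyclisation of a vinyldiazo compound to a 3H-pyrazole.

One bond has to be made, C9-N6, and the drawing breaks none. The reactant is a diazo compound: C1 is joined to N8 and N8 to the terminal N6, with a positive formal charge on N8 and a negative one on N6. C1 also bears the methyl ester group and is joined to C4. C4 carries the tert-butyl group and is doubly bonded to C9, a methylene end with two hydrogens. As N6 bonds to C9, C9-C4 drops to a single bond and C4-C1 rises to a double bond. The carbon-nitrogen link between C1 and N8 is double on the left of the arrow and single on the right. The product is a five-membered ring of C1, C4, C9, N6 and N8, with no formal charges and a double bond between the two nitrogens.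

No structure was relaxed in a solvent model: each such model acts on the gas-phase geometries as they are; every barrier is taken from the reactant at its lowest located minimum; every barrier here is an electronic energy at B3LYP-D3(BJ)/def2-SVP. In a conductor-like polarizable continuum model of acetonitrile this step's barrier is 25.2 kcal/mol; in the SMD (solvation model based on density) continuum model of acetonitrile it is 24.5 kcal/mol; the shift with the change of model is -0.7 kcal/mol. Taking the 97 counted steps of the class together, the shifts centre on a median of -0.6 kcal/mol, with eight of ten inside -0.7 kcal/mol to -0.3 kcal/mol; this step belongs to those counted and lies at the lower edge of that span. Where a further step of this class comes in, the estimate of the barrier in the SMD model of acetonitrile is the value in the conductor-like model of acetonitrile less 0.6 kcal/mol; the margin on that is 0.3 kcal/mol, the farthest that the span runs from its median; what the margin covers is the shift's spread among the counted steps, not a model's error. Carried out on this step, the rule gives 25.2 kcal/mol less 0.6 kcal/mol, that is 24.6 kcal/mol; the barrier computed in the SMD model of acetonitrile is 24.5 kcal/mol; the gap, 0.1 kcal/mol, lies inside the margin; the barrier in the conductor-like model of acetonitrile, left as it is, lies 0.7 kcal/mol from the value computed in the SMD model of acetonitrile.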